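In `CC[C:5](C)=[C:4]=O.C1C[CH:8]=[CH:7]1>>CC[C@:5]1(C)[C:4](=O)[C@@H:7]2CC[C@H:8]12` an ethyl group and a methyl group sit on C5, and C5 carries no hydrogen. As drawn, from left to right, this step is a [2+2] cycloaddition of a ketene with an alkene to a cyclobutanone.

The partner on the left, `CC[C:5](C)=[C:4]=O`, is a ketene with a chain of three atoms: C5, then C4, then oxygen, joined by two double bonds. C4 bears nothing beyond those two neighbours, neither a hydrogen nor a carbon group. The other partner, `[CH:8]1=[CH:7]CC1`, is cyclobutene, a four-membered carbon ring. Its double bond runs between C7 and C8. Each of these two atoms bears one hydrogen and one ring methylene group, and the two methylene groups are bonded to each other to close the ring. Swapping C7 and C8 gives the same drawing of the molecule.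

Two bonds form. C5-C8 is a new bond, joining the carbon with the ethyl and methyl groups to one alkene carbon. C4-C7 is a new bond, joining the ketene carbon next to oxygen to the other alkene carbon. C5-C4 drops to a single bond, and C7-C8 drops to a single bond. The double bond from C4 to oxygen is drawn on both sides of the arrow, and no hydrogen moves.

New in the product, `CC[C@:5]1(C)[C:4](=O)[C@@H:7]2CC[C@@H:8]21`, is a four-membered ring of C5, C4, C7 and C8, with the carbonyl at C4. It shares the C7-C8 bond with the old four-membered ring. C5 now bears the ethyl group, the methyl group, C4 and C8, and the drawing fixes the configuration at C5, C7 and C8.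

Counted from the separated molecules: electronic energies, gas phase, geometries from B3LYP-D3(BJ)/def2-SVP throughout. 22.0 kcal/mol at B3LYP/def2-SVP, 14.9 kcal/mol at B3LYP-D3(BJ)/def2-SVP: this step's barrier moves by -7.1 kcal/mol between the two. The 87 steps of its class computed alike show -6.1 kcal/mol in the median for that change, eight of ten between -7.0 kcal/mol and -5.3 kcal/mol: this step lies under the lower end of that span. In eight of ten or more of these steps the class's median, added to the barrier at B3LYP/def2-SVP, gave the barrier at B3LYP-D3(BJ)/def2-SVP to within 0.9 kcal/mol: on a next step of the class computed alike allow for that much. For this step the sum is 15.9 kcal/mol and the barrier at B3LYP-D3(BJ)/def2-SVP 14.9 kcal/mol: 1.0 kcal/mol apart, outside the allowance; with nothing added the two barriers lie 7.1 kcal/mol apart; this step is one of the 87 steps counted.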